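`C[Si](C)(C)C[C:3]1=[C:2](C(F)(F)F)[CH2:4][N:8]=[N:7][CH2:9]1`

What happens to C4-N8, C9-N7, C4-C2, C3-C9, N7-N8 and C2-C3 in `C[Si](C)(C)C[C:3]1=[C:2](C(F)(F)F)[CH2:4][N:8]=[N:7][CH2:9]1>>C[Si](C)(C)C[C:3]([C:2](C(F)(F)F)=[CH2:4])=[CH2:9].[N:8]#[N:7]`? As drawn, from left to right, this step is a retro-Diels-Alder loss of dinitrogen from a 3,6-dihydropyridazine to a diene.

What does the reactant look like? `C[Si](C)(C)C[C:3]1=[C:2](C(F)(F)F)[CH2:4][N:8]=[N:7][CH2:9]1` is a single six-membered ring of four carbons and two nitrogens. Round the ring the atoms run C3, C2, C4, N8, N7, C9, and C9 is bonded to C3. It holds two double bonds: C2-C3 between carbons and N7-N8 between nitrogens. Two methylene carbons link these pairs, C4 joining C2 to N8 and C9 joining C3 to N7.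

What sits at the reacting atoms? C2 bears a trifluoromethyl group. C3 bears a trimethylsilylmethyl group, a methylene carbon attached to a silicon with three methyl groups. C4 and C9 each bear two hydrogens, and N7 and N8 bear none. The two carbons of the ring double bond therefore carry different groups, and the ring has no symmetry.

Which bonds are lost? C4-N8 breaks and C9-N7 breaks, and these two are the whole of the bonds that break. No bond forms between atoms that were unbonded in the reactant.

What becomes of the rest? C4-C2 rises to a double bond, C3-C9 rises to a double bond, and C2-C3 drops to a single bond. N7-N8 becomes a triple bond and departs as dinitrogen, `N#N`. The carbon skeleton is now the open chain `[CH2:9]=[C:3](C[Si](C)(C)C)[C:2](=[CH2:4])C(F)(F)F`, in which C2 and C3 each bear a terminal methylene beside the group they started with.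

Counted from the reactant at its lowest located minimum: electronic energies, gas phase, geometries from B3LYP-D3(BJ)/def2-SVP throughout. +1.2 kcal/mol: by so much this step's barrier moves from B3LYP/def2-SVP, 12.1 kcal/mol, to B3LYP-D3(BJ)/def2-SVP, 13.3 kcal/mol. The 326 steps of its class computed alike show -0.2 kcal/mol in the median for that change, eight of ten between -0.8 kcal/mol and +0.4 kcal/mol: this step lies over the upper end of that span. A small median move, -0.2 kcal/mol: on a next step of this class computed alike allow for 0.6 kcal/mol around the barrier at B3LYP/def2-SVP with the median added: so near the sum came to the barrier at B3LYP-D3(BJ)/def2-SVP in eight of ten or more of these steps. For this step the sum is 11.9 kcal/mol and the barrier at B3LYP-D3(BJ)/def2-SVP 13.3 kcal/mol: 1.4 kcal/mol apart, outside the allowance.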